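The question is what "the barrier" of the step `CCOC(=O)C[C@@:1]1([Cl:9])[N:2]=[N:3]1>>CCOC(=O)C[C:1][Cl:9].[N:2]#[N:3]` means when one saddle point can be quoted as several numbers.

The bonds come first. C1-N2 and C1-N3 break, and the drawing shows no new bond between separate fragments. In the reactant, C1 stands in a three-membered ring with N2 and N3, and it also bears Cl9 and a methylene group that leads on to the ethyl ester. N2 and N3 leave as `[N:2]#[N:3]`, and N2-N3 rises to a triple bond. C1 ends up in `CCOC(=O)C[C:1][Cl:9]`, with Cl9 and the methylene carbon as its two neighbours. As drawn, from left to right, this step is a loss of dinitrogen from a diazirine to a carbene.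

How high does the saddle point stand above the reactant? How far does that value move with the kind of energy, with the level of theory and with a surrounding solvent?

Barriers are counted from the reactant at its lowest located minimum; unless something else is named they are given in electronic energy, in the gas phase, at ωB97M-V/def2-TZVP//B3LYP-D3(BJ)/def2-SVP. The starting value is the bare electronic one, and the step has a barrier in electronic energy above the reactant at its lowest located minimum at ωB97M-V/def2-TZVP//B3LYP-D3(BJ)/def2-SVP in the gas phase that comes to 35.4 kcal/mol.

Zero-point energy is the vibrational energy that a molecule retains even in its lowest vibrational state. Once it is included, the step shows a barrier in electronic energy with zero-point energy above the reactant at its lowest located minimum at ωB97M-V/def2-TZVP//B3LYP-D3(BJ)/def2-SVP in the gas phase that comes to 33.1 kcal/mol. Enthalpy is the next kind, and the step has a barrier in enthalpy above the reactant at its lowest located minimum at ωB97M-V/def2-TZVP//B3LYP-D3(BJ)/def2-SVP in the gas phase that comes to 33.4 kcal/mol. Free energy comes after that, and its harmonic form gives a barrier in free energy (harmonic, 1 atm) above the reactant at its lowest located minimum at ωB97M-V/def2-TZVP//B3LYP-D3(BJ)/def2-SVP in the gas phase that comes to 32.7 kcal/mol. The treatment of the low modes is the next choice, which appears as a barrier in free energy (low modes after Grimme, 1 atm) above the reactant at its lowest located minimum at ωB97M-V/def2-TZVP//B3LYP-D3(BJ)/def2-SVP in the gas phase that comes to 32.8 kcal/mol. The standard state remains to be chosen, and it enters in a barrier in free energy (harmonic, 1 M) above the reactant at its lowest located minimum at ωB97M-V/def2-TZVP//B3LYP-D3(BJ)/def2-SVP in the gas phase that comes to 32.7 kcal/mol and in a barrier in free energy (low modes after Grimme, 1 M) above the reactant at its lowest located minimum at ωB97M-V/def2-TZVP//B3LYP-D3(BJ)/def2-SVP in the gas phase that comes to 32.8 kcal/mol.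

What do other levels make of the same structures? On the geometries optimised at B3LYP-D3(BJ)/def2-SVP, the saddle point's and those of the minima on both sides, the barrier in electronic energy above the reactant at its lowest located minimum in the gas phase comes to 34.4 kcal/mol at B3LYP-D3(BJ)/def2-SVP, 34.0 kcal/mol at B3LYP/6-31G(d), 40.9 kcal/mol at M06-2X/6-31G(d), 41.0 kcal/mol at PBE0-D3(BJ)/def2-SVP and 35.4 kcal/mol at ωB97M-V/def2-TZVP.

Three of these levels can also be held directly against the level of the geometries. The first comparison is this one: set against B3LYP-D3(BJ)/def2-SVP, B3LYP/6-31G(d)//B3LYP-D3(BJ)/def2-SVP moves the barrier, counted from the reactant at its lowest located minimum, by 0.4 kcal/mol, which counts as about the same, both in electronic energy in the gas phase. In the second, set against B3LYP-D3(BJ)/def2-SVP, M06-2X/6-31G(d)//B3LYP-D3(BJ)/def2-SVP raises the barrier, counted from the reactant at its lowest located minimum, by 6.5 kcal/mol, both in electronic energy in the gas phase. In the third, set against B3LYP-D3(BJ)/def2-SVP, PBE0-D3(BJ)/def2-SVP//B3LYP-D3(BJ)/def2-SVP raises the barrier, counted from the reactant at its lowest located minimum, by 6.6 kcal/mol, both in electronic energy in the gas phase.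

What happens to the climb once a continuum surrounds the molecule? Two solvents and two models for each give four answers. For the first solvent, going from the gas phase to a conductor-like polarizable continuum model of toluene at B3LYP-D3(BJ)/def2-SVP, in electronic energy, moves the barrier, counted from the reactant at its lowest located minimum, by 0.1 kcal/mol, which counts as about the same. With the other model, going from the gas phase to the SMD (solvation model based on density) continuum model of toluene at B3LYP-D3(BJ)/def2-SVP, in electronic energy, moves the barrier, counted from the reactant at its lowest located minimum, by 0.7 kcal/mol, which counts as about the same. For the second solvent, going from the gas phase to a conductor-like polarizable continuum model of acetonitrile at B3LYP-D3(BJ)/def2-SVP, in electronic energy, moves the barrier, counted from the reactant at its lowest located minimum, by 0.2 kcal/mol, which counts as about the same. Its other model gives the last answer: going from the gas phase to the SMD (solvation model based on density) continuum model of acetonitrile at B3LYP-D3(BJ)/def2-SVP, in electronic energy, raises the barrier, counted from the reactant at its lowest located minimum, by 1.1 kcal/mol.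

Where does the step lead once the saddle point is passed? The step shows an 11.3 kcal/mol reaction energy in electronic energy between the minima at the two ends of the path at B3LYP-D3(BJ)/def2-SVP in the gas phase. It also shows a 6.8 kcal/mol reaction energy in electronic energy between the minima at the two ends of the path at ωB97M-V/def2-TZVP//B3LYP-D3(BJ)/def2-SVP in the gas phase.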